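`[Rh+2:6]<-1<-2<-3<-4(<-[cH]5[cH-]1[cH]4[cH]3[cH]25)(<-[n:3]1c(-c2oc(Nc3ncccc3C)n[cH:4]2)cccc1)[O:5]C(C)=[O:1]`

Beside the metal sit the groups that answer your question of where H4 goes: `[Rh+2:6]<-1<-2<-3<-4(<-[cH]5[cH-]1[cH]4[cH]3[cH]25)(<-[n:3]1c(-c2oc(Nc3ncccc3C)n[cH:4]2)cccc1)[O:5]C(C)=[O:1]>>[Rh+2:6]<-1<-2<-3<-45(<-[n:3]6c(-c7oc(Nc8c(C)cccn8)n[c:4]75)cccc6)(<-[cH]5[cH-]1[cH]4[cH]2[cH]35)<-[O:5]=C(C)[OH:1]`. The ligands on Rh6 at the start include cyclopentadienyl and acetate. N3 of a pyridine ring also holds on to Rh6, and that pyridine ring carries an oxazole ring whose C4 holds H4. An amino nitrogen on the oxazole ring leads out to a second pyridine ring with a methyl group, and that arm stays outside the change of bonds. In the acetate, O5 sits on Rh6 and O1 is the partner oxygen on the same carbon. In kind, the step is a metalation of an aromatic carbon by rhodium, with the proton passed to a bound carboxylate. By the drawing, Rh6-C4 and H4-O1 form, and C4-H4 breaks. Behind the structures and energies stands the neural network potential OrbMol v2.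

The drawing leaves several matters open, and each one has an answer. Does C4 already sit by the metal before anything happens? It is not drawn, but at the start C4 is in contact with Rh6. What charge does the whole carry, and does anything stand beside it? The system is a singly charged cation, taken without a counterion. Which arrangement of the acetate serves as the zero of the count? The barrier starts from the form with one free carboxylate arm, not from the chelate. Does the energy include the vibration of the moving atom? Zero-point energy is not part of the electronic energies, while a hydrogen moves in this step.

Now follow the atoms through the three points, starting with the metal and its new carbon. At the top of the barrier Rh6-C4 is 2.18 Å; it is 2.50 Å in the starting form and 1.99 Å in the final form. Next comes the travelling hydrogen, caught between its old partner and its new one. C4-H4 goes from 1.08 Å in the starting form to 1.29 Å at the top of the barrier, and H4-O1 is 1.35 Å at the top of the barrier and 0.98 Å in the final form. At the top of the barrier the angle C4-H4-O1 comes to 171°. The acetate stays on the metal throughout, and in the final form it is acetic acid held through O5. Rh6-O5 moves from 2.03 Å through 2.07 Å at the top of the barrier to 2.12 Å. The new ring contains Rh6, C4 and N3, and the side-on carbon ring keeps its place on the metal. The angle N3-Rh6-C4 is 79° at the top of the barrier and 78° in the final form, and at the top of the barrier the angle O5-Rh6-C4 comes to 98°.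

That gives the shape of the path, and the energies come next. OrbMol v2 imitates ωB97M-V/def2-TZVPD; a small network taught at that level on similar steps corrected its electronic energies. Read the values with that origin in mind. Counting starts at the starting minimum, in gas-phase electronic energy. The path passes over a saddle point 11.9 kcal/mol above the start. The path was traced from one initial conformer. The second minimum sits 9.7 kcal/mol below the first. The final form, with the former H4 now on O1, faces 21.6 kcal/mol for the reverse step. Only this one step of the cycle was computed.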